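`N=[C:8]=[C:2](N)C[C:6](=O)[OH:7]`

C6-C2 has to form, O7-C8 has to form and C6-O7 has to break in `N=[C:8]=[C:2](N)C[C:6](=O)[OH:7]>>[H]/N=[C:8](\[OH:7])[C:2]1(N)C[C:6]1=O`. Sorted by what happens to the bonds, this step stands with steps that start from one molecule, from a public data set, recomputed alike, in which likewise a carbon-carbon bond forms, a carbon-oxygen bond forms, a carbon-oxygen bond breaks and a carbon-carbon double bond becomes a single bond. Membership goes by the changing bonds and by which of them share an atom, not by what else the molecule bears; the largest member has 10 non-hydrogen atoms.

The starting material is an open chain with a carboxylic acid at one end and a ketenimine at the other. C6 is the acid carbon, bearing the carbonyl oxygen and the hydroxyl oxygen O7. A methylene group links C6 to C2. C2 carries an amino group and is double-bonded to C8, and C8 is double-bonded in turn to a nitrogen with one hydrogen. The C6-O7 bond breaks, and O7, with its hydrogen, ends up on C8 through a new O7-C8 bond. The C6-C2 bond forms between the acid carbon and the amino-bearing carbon, and C2-C8 drops to a single bond. At the saddle point C2, C6, O7 and C8 make up a ring of four atoms. What is new in the product is a three-membered ring of C2, C6 and the methylene carbon, a cyclopropanone. C6 is now its ketone carbon, C2 bears the amino group and C8 as a substituent, and C8, outside the ring, bears O7 as a hydroxyl group beside its double bond to nitrogen.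

Gas phase, electronic energies, barriers from the minimum at the reactant end of the path; the geometries come from B3LYP-D3(BJ)/def2-SVP. 55.1 kcal/mol at M06-2X/def2-TZVP, 54.0 kcal/mol at ωB97M-V/def2-TZVP: this step's barrier moves by -1.1 kcal/mol between the two. Its class, 125 steps computed alike, has a median of -2.7 kcal/mol for that change, with eight of ten from -3.8 kcal/mol to -1.8 kcal/mol: this step lies over the upper end of that span. To estimate the barrier at ωB97M-V/def2-TZVP of a next step computed alike, take its barrier at M06-2X/def2-TZVP, add the median of the class and keep 1.1 kcal/mol as allowance; eight of ten or more of the counted steps lay inside. This step's own barriers, 55.1 kcal/mol at M06-2X/def2-TZVP and 54.0 kcal/mol at ωB97M-V/def2-TZVP, differ by 1.1 kcal/mol; the sum with the median, 52.4 kcal/mol, is 1.6 kcal/mol off, outside the allowance; for this one step adding the median widens the miss. This step is itself among the 125 steps counted.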